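Here is the step as drawn: `FC(F)(F)[C:8]#[N+:7][O-:1].C/[CH:6]=[N:9]/c1ccccc1>>C[C@@H:6]1[O:1][N:7]=[C:8](C(F)(F)F)[N:9]1c1ccccc1`. Start with what sits at the reacting atoms. C8 carries the trifluoromethyl group and is joined to N7, which in turn carries O1, the atom with the formal negative charge. On the other molecule, C6 carries a methyl group and a hydrogen, and N9 carries the phenyl ring. In the product, O1, N7, C8, N9 and C6 make a ring of five atoms. Two bonds form: C8-N9 and O1-C6. N9-C6 drops to a single bond, and N7-C8 drops from a triple to a double bond.

The step drawn here, read from left to right, is a 1,3-dipolar cycloaddition of a nitrile oxide to an imine.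

Two plain questions stand at the start. How high is the saddle point between the two molecules and the ring? And how many different numbers can be quoted as its barrier?

For everything below, energies are given in electronic energy at ωB97M-V/def2-TZVP//B3LYP-D3(BJ)/def2-SVP in the gas phase, unless something else is named, and a barrier is counted from the separated molecules. The bare starting figure for this saddle point is a barrier in electronic energy above the separated molecules at ωB97M-V/def2-TZVP//B3LYP-D3(BJ)/def2-SVP in the gas phase that comes to 6.8 kcal/mol. Zero-point energy comes next, and with it the calculation has a barrier in electronic energy with zero-point energy above the separated molecules at ωB97M-V/def2-TZVP//B3LYP-D3(BJ)/def2-SVP in the gas phase that comes to 7.4 kcal/mol. Enthalpy brings a barrier in enthalpy above the separated molecules at ωB97M-V/def2-TZVP//B3LYP-D3(BJ)/def2-SVP in the gas phase that comes to 7.1 kcal/mol. The step to free energy brings a barrier in free energy (harmonic, 1 atm) above the separated molecules at ωB97M-V/def2-TZVP//B3LYP-D3(BJ)/def2-SVP in the gas phase that comes to 21.1 kcal/mol. The treatment of the low modes then gives a barrier in free energy (low modes after Grimme, 1 atm) above the separated molecules at ωB97M-V/def2-TZVP//B3LYP-D3(BJ)/def2-SVP in the gas phase that comes to 21.6 kcal/mol.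

The standard state of a free energy for dissolved molecules is the reference concentration at which each species is counted. On the other reference, the two free energies become a barrier in free energy (harmonic, 1 M) above the separated molecules at ωB97M-V/def2-TZVP//B3LYP-D3(BJ)/def2-SVP in the gas phase that comes to 19.2 kcal/mol and a barrier in free energy (low modes after Grimme, 1 M) above the separated molecules at ωB97M-V/def2-TZVP//B3LYP-D3(BJ)/def2-SVP in the gas phase that comes to 19.7 kcal/mol.

Now keep the same structures and change the method. The barrier in electronic energy above the separated molecules in the gas phase, always with the saddle point and the minima on both sides as optimised at B3LYP-D3(BJ)/def2-SVP, comes to 2.0 kcal/mol at B3LYP-D3(BJ)/def2-SVP, 6.1 kcal/mol at B3LYP-D3(BJ)/def2-TZVP, 5.0 kcal/mol at M06-2X/6-311+G(d,p) and 6.8 kcal/mol at ωB97M-V/def2-TZVP. Read as a shift, set against B3LYP-D3(BJ)/def2-SVP, B3LYP-D3(BJ)/def2-TZVP//B3LYP-D3(BJ)/def2-SVP raises the barrier, counted from the separated molecules, by 4.1 kcal/mol, both in electronic energy in the gas phase. Likewise, set against B3LYP-D3(BJ)/def2-SVP, M06-2X/6-311+G(d,p)//B3LYP-D3(BJ)/def2-SVP raises the barrier, counted from the separated molecules, by 3.0 kcal/mol, both in electronic energy in the gas phase.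

Last comes the surrounding solvent, treated as a continuum: going from the gas phase to a conductor-like polarizable continuum model of acetonitrile at B3LYP-D3(BJ)/def2-SVP, in electronic energy, moves the barrier, counted from the separated molecules, by 0.9 kcal/mol, which counts as about the same, and going from the gas phase to the SMD (solvation model based on density) continuum model of acetonitrile at B3LYP-D3(BJ)/def2-SVP, in electronic energy, moves the barrier, counted from the separated molecules, by 0.8 kcal/mol, which counts as about the same. For the other solvent, going from the gas phase to a conductor-like polarizable continuum model of toluene at B3LYP-D3(BJ)/def2-SVP, in electronic energy, moves the barrier, counted from the separated molecules, by 0.5 kcal/mol, which counts as about the same, and going from the gas phase to the SMD (solvation model based on density) continuum model of toluene at B3LYP-D3(BJ)/def2-SVP, in electronic energy, moves the barrier, counted from the separated molecules, by 0.7 kcal/mol, which counts as about the same.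

The ring closes with a reaction energy in electronic energy between the minima at the two ends of the path at B3LYP-D3(BJ)/def2-SVP in the gas phase that comes to -33.5 kcal/mol. The step ends with a reaction energy in electronic energy between the minima at the two ends of the path at ωB97M-V/def2-TZVP//B3LYP-D3(BJ)/def2-SVP in the gas phase that comes to -41.7 kcal/mol.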